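`CC[C:8]1=[CH:3][CH:7]=[CH:6]C1.N#C[C:2]#[CH:9]`

An ethyl group stands on C8 and a cyano group on C2 in the reaction `CC[C:8]1=[CH:3][CH:7]=[CH:6]C1.N#C[C:2]#[CH:9]>>CC[C@@:8]12C[C@@H:6]([CH:7]=[CH:3]1)[C:2](C#N)=[CH:9]2`. A hydrogen stands on each of C6 and C9.

As drawn, from left to right, this step is a Diels-Alder reaction with an alkyne as the dienophile.

What are the two molecules on the left? The diene `CC[C:8]1=[CH:3][CH:7]=[CH:6]C1` is a five-membered carbon ring. Its two double bonds are C8-C3 and C7-C6, with the single bond C3-C7 between them, and a methylene group closes the ring between C6 and C8. The dienophile `[CH:9]#[C:2]C#N` has its triple bond between C9 and C2.

What stands on the right? The one product, `CC[C@:8]12[CH:3]=[CH:7][C@H:6](C1)[C:2](C#N)=[CH:9]2`, is a bicyclic molecule. A six-membered ring runs through C8, C3, C7, C6, C2 and C9, and the methylene group bridges C8 and C6.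

Which bonds are new, and which are gone? Two bonds form. C8-C9 joins the ethyl-bearing carbon to the hydrogen-bearing carbon of the alkyne, and C6-C2 joins the other end of the diene to the cyano-bearing carbon. C3-C7 rises to a double bond. C8-C3 drops to a single bond, and C7-C6 drops to a single bond. The triple bond C9-C2 of the alkyne is drawn as a double bond in the product.

What do the reacting atoms become? C8 and C6 are the two stereocentres of the product as drawn.

A reaction energy here is the product side's energy less the reactant side's, taken between the separate, relaxed molecules of the two sides; in this class two molecules become one; a single level serves throughout, B3LYP-D3(BJ)/def2-SVP in the gas phase, for geometries and harmonic frequencies too.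

The correction of this step is +4.6 kcal/mol: its reaction energy is -37.7 kcal/mol in electronic energy and -33.1 kcal/mol with zero-point energy.

Joining two molecules into one turns part of their free motion into vibrations; each vibration holds zero-point energy even at absolute zero, and the product side carries more of that energy.

Over all 22,029 computed steps in which two molecules become one, whatever their class, none larger than 28 non-hydrogen atoms, the correction has a median of +4.5 kcal/mol, and four in five lie between +3.4 kcal/mol and +5.6 kcal/mol; without a class to go by, the estimate is the electronic reaction energy plus 4.5 kcal/mol, give or take 1.1 kcal/mol. That count is mostly of cycloadditions, though, and a whole class of any kind can lie outside its margin.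

Narrowed to this class (121 counted steps) the median correction is +4.5 kcal/mol and four in five fall between +3.7 kcal/mol and +5.2 kcal/mol; the step told here stands inside that range.

The reaction energy with zero-point energy of a further step of this class is estimated by its electronic reaction energy plus 4.5 kcal/mol, the margin being 0.8 kcal/mol (how far that range reaches from its median); neither margin says how accurate a reaction energy is at this level: each measures the spread of the correction.

For this step the coarser estimate is -33.2 kcal/mol, the computed value -33.1 kcal/mol: 0.1 kcal/mol away, inside the coarser rule's margin of 1.1 kcal/mol.

The class's rule, worked likewise: -37.7 kcal/mol plus 4.5 kcal/mol gives -33.2 kcal/mol, 0.1 kcal/mol from the computed -33.1 kcal/mol, inside the class's margin of 0.8 kcal/mol; the two estimates are equally close.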